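I start with what is drawn. The reactant is `COC(OC)/[CH:7]=[CH:6]/[O:4][CH2:8][CH:1]=[CH2:5]`. O4 sits between two carbon chains. On one side it is bonded to C6, and C6 is double-bonded to C7. C7 carries the carbon with the two methoxy groups. On the other side O4 is bonded to the methylene C8, which leads to C1 and then to the terminal methylene C5.

Now the product, `COC(OC)[C@@H:7]([CH2:5][CH:1]=[CH2:8])[CH:6]=[O:4]`. C7 has a new bond to C5. O4 is no longer attached to C8. So C7-C5 forms and O4-C8 breaks. The remaining changes I read off the drawing. C6-O4 rises to a double bond, which gives the aldehyde. C8-C1 rises to a double bond. C7-C6 drops to a single bond. C1-C5 drops to a single bond. The reacting atoms O4, C6, C7, C5, C1 and C8 close a ring of six atoms at the transition state, and its shape here is a boat.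

What would one expect from the structures alone? The forecaster reasoned that a cyclic shift of this kind should pass a single transition state with no intermediate, so the path would run in one stage. It thought the carbon-oxygen bond the weaker of the two, and it expected its cleavage to be helped by the carbonyl character growing at O4. O4-C8 should therefore change before C7-C5. The forecaster judged that both bonds would be partly changed at the top, so the transition state should be central. On the height, the forecaster argued that a boat should lie above a chair, and it expected the acetal group on C7 to count for little.

Now I walk the path. Two conventions before any number: bond orders are Wiberg bond orders in the IAO basis, and barriers are counted from the minimum at the reactant end of the path; unless something else is named they are given in electronic energy, in the gas phase, at B3LYP-D3(BJ)/def2-SVP.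

I look at the two ends of the ring near the start of the stretch. There, at 3% of the stretch of the path in which the bonds change the electronic energy at B3LYP-D3(BJ)/def2-SVP in the gas phase is 16.9 kcal/mol above the minimum at the reactant end of the path, with C7-C5 at 2.69 Å (bond order 0.03), O4-C8 at 1.51 Å (0.85).

Where is the top? I find that the transition state comes at 39% of the stretch of the path in which the bonds change. As for its character, the blind forecast that the transition state would be central holds: judged by how far the bond changes have come, the transition state is central.

How high is it? The saddle point stands for a barrier of 29.7 kcal/mol in electronic energy above the minimum at the reactant end of the path at B3LYP-D3(BJ)/def2-SVP in the gas phase. The second method, on the same geometry, yields a barrier of 35.9 kcal/mol in electronic energy above the minimum at the reactant end of the path at ωB97M-V/def2-TZVP//B3LYP-D3(BJ)/def2-SVP in the gas phase. Regarding the height, the blind forecast of 32.0 kcal/mol for the barrier in electronic energy above the minimum at the reactant end of the path at B3LYP-D3(BJ)/def2-SVP in the gas phase was 2.3 kcal/mol too high.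

Next I ask which of the two bonds moves when. For the oxygen side, O4-C8 is half changed at 33% of the stretch of the path in which the bonds change. For the carbon side, C7-C5 is half changed at 56% of that stretch. On the sequence: the blind forecast that O4-C8 would change before C7-C5 along the path holds: along the path O4-C8 changes before C7-C5.

Does the path pause anywhere? The forecast that the path would run in one stage holds: along the path the bonds change in one stage.

I finish by looking at the same two distances close to the product end, where at 96% of the stretch of the path in which the bonds change the electronic energy at B3LYP-D3(BJ)/def2-SVP in the gas phase is 1.8 kcal/mol above the minimum at the reactant end of the path, with C7-C5 at 1.71 Å (bond order 0.89), O4-C8 at 2.50 Å (0.02).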